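Notes for later, read straight off the drawing. On one partner, `CC[C:6]#[N+:4][N-:2]C`, an ethyl group sits on C6 and a methyl group on N2, with C6 triple-bonded to N4; on the other, `COC[N:3]=[CH2:9]`, a methoxymethyl group sits on N3, and C9 is a methylene end. The whole step as drawn: `CC[C:6]#[N+:4][N-:2]C.COC[N:3]=[CH2:9]>>CC[C:6]1=[N:4][N:2](C)[CH2:9][N:3]1COC`.

The step drawn here, read from left to right, is a 1,3-dipolar cycloaddition of a nitrile imine to an imine.

The nitrile imine is a chain of three atoms, C6, N4 and N2, drawn with a formal plus on N4 and a formal minus on N2. The imine is neutral as drawn, with a double bond between N3 and C9. The product, `CC[C:6]1=[N:4][N:2](C)[CH2:9][N:3]1COC`, is one neutral molecule holding a ring of five atoms, C6, N4, N2, C9 and N3, where the left side has two separate molecules. Two bonds are new on the product side: C6-N3 joins the ethyl-bearing carbon of the nitrile imine to the imine nitrogen, and N2-C9 joins the methyl-bearing nitrogen to the methylene carbon. No bond between heavy atoms is gone outright. Two multiple bonds lose order in the drawing: C6-N4 is triple on the reactant side and double on the product side, and N3-C9 drops to a single bond. Both formal charges are gone from the product as drawn.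

Energies, geometries and harmonic frequencies alike come from B3LYP-D3(BJ)/def2-SVP, gas phase; both reaction energies are taken between the separate, relaxed molecules of the two sides, the reactant side's energy being taken off the product side's; in this class two molecules become one; free energies are for ideal gases at 298.15 K, each species at 1 atm. A correction of +20.3 kcal/mol leads from this step's reaction energy of -65.6 kcal/mol in electronic energy to -45.3 kcal/mol in free energy. The entropy term alone comes to +16.4 kcal/mol: the product is one molecule where two moved and turned freely, and that motion is now vibration; the rest of the correction, +3.9 kcal/mol, is zero-point energy and thermal enthalpy. Class aside, over 22,021 computed steps in which two molecules become one, none larger than 28 non-hydrogen atoms, the corrections have their median at +18.1 kcal/mol; +16.1 kcal/mol to +19.7 kcal/mol holds four in five; a step of an unknown class can go by this: add 18.1 kcal/mol to its electronic reaction energy, give or take 2.0 kcal/mol. The margin is too narrow for some kinds of joining, though, whose correction is only about 15 kcal/mol. Among 49 counted steps of this class the median correction is +19.2 kcal/mol; +18.1 kcal/mol to +20.5 kcal/mol holds four in five; the step told here stands inside that range. The reaction energy in free energy of a further step of this class is estimated by its electronic reaction energy plus 19.2 kcal/mol, the margin being 1.3 kcal/mol, as far as that range reaches from the median; the margins told here describe the correction's spread, not the reaction energy's accuracy. This step by the coarser rule: -47.5 kcal/mol, against -45.3 kcal/mol from the calculation, a gap of 2.2 kcal/mol, outside that rule's margin of 2.0 kcal/mol. The class's rule yields -65.6 kcal/mol plus 19.2 kcal/mol, that is -46.4 kcal/mol, and leaves 1.1 kcal/mol to the computed -45.3 kcal/mol: inside the class's margin of 1.3 kcal/mol; the nearer estimate is the class's.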